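What has to happen for this azide and this alkyne to become one ring, and how high is the barrier on the way?

Take the reaction as drawn, `N#CC[N:3]=[N+:4]=[N-:8].N#C[C:6]#[CH:9]>>N#CC[n:3]1[n:4][n:8][c:6](C#N)[cH:9]1`: the bonds to be made are N3-C9 and N8-C6, and no bond is drawn as breaking. Let us read the partners one at a time, because everything can be worked out from the drawing. The first partner is `N#CC[N:3]=[N+:4]=[N-:8]`, a chain in which a cyano group is joined through a methylene carbon to N3. N3 is bonded to N4, and N4 is bonded to N8. The drawing puts a formal plus charge on N4 and a formal minus charge on N8. So N3 and N8 are the two ends of the azide group, and N4 is its middle atom, which gains no new neighbour in this step.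

The second partner is `[CH:9]#[C:6]C#N`, an alkyne whose triple bond is C9-C6. C6 bears a cyano group and C9 bears the hydrogen.

Now pair the ends: N3 goes to C9, and N8 goes to C6. The product is `N#CC[n:3]1[cH:9][c:6](C#N)[n:8][n:4]1`, which has a five-membered ring, a triazole. Going round it, you meet N3, N4, N8, C6 and C9, and C9 is bonded back to N3. The cyanomethyl group stays on N3, the second cyano group stays on C6, and the hydrogen stays on C9. So C9 stands between the two substituted ring atoms. The formal charges of the azide group are gone from the product as drawn, and C9-C6 is now a ring bond.

So how high is the barrier to that ring?

Each number in a solvent rests on single points at the gas-phase geometries, in electronic energy at B3LYP-D3(BJ)/def2-SVP, and is set against the gas phase; the barrier is counted from the complex of the two partners; up to 0.5 kcal/mol counts as about the same. The calculation finds a barrier of 18.6 kcal/mol in the gas phase. Acetonitrile lowers the barrier by 3.1 kcal/mol in the conductor-like model and lowers it by 3.9 kcal/mol in SMD. Toluene lowers the barrier by 1.4 kcal/mol in the conductor-like model and lowers it by 2.0 kcal/mol in SMD. Of the two solvents in the conductor-like model, acetonitrile gives the lower barrier, by 1.7 kcal/mol. Charges are IAO charges. The labelled atoms are the three azide nitrogens N3, N4 and N8 and the two alkyne carbons C6 and C9; at them the new bonds are N3-C9 and N8-C6, and N3-N4, N4-N8 and C9-C6, bonds already present, change in order. Signs aside, the labelled atoms bear 0.22 e less charge at the transition state than at the reactant end of the path. Take 100 steps computed alike whose labelled atoms bear over 0.10 e less charge, signs aside, at the transition state: acetonitrile in the conductor-like model lowers the barrier in 31 of them, leaves it about the same in 37 and raises it in 32; this step is among the 31 with the lower barrier; in SMD acetonitrile lowers this step's barrier.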